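A: Rings first: in case A, `c1(C)nc(S(=O)(=O)C)ccc1Oc1ncnc(c1F)OC1C[CH2:1][N:5]([C:3](=[O:4])[C:6]2(C)CC2)[CH2:2]C1`, a pyridine ring with methyl and methylsulfonyl groups reaches through an ether oxygen to a fluorinated pyrimidine ring, and a second ether oxygen leads on to a piperidine ring.

B: The nitrogen of that piperidine, N5, carries the carbonyl carbon C3, which also holds O4 and is bonded to C6, a cyclopropane carbon bearing a methyl group.

A: Then case B, `C1[CH2:11][N:9]([CH2:8]CC1)[C:7](=[O:10])[CH2:12][C@H]1CCc2cc(OC)c(cc21)OC`: a benzene ring with methoxy groups on neighbouring carbons is fused to a cyclopentane ring, and a methylene carbon, C12, hangs from that cyclopentane and leads to the carbonyl carbon C7, which holds O10 and is bonded to N9 of a piperidine ring.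

B: Each shows a rotation around the carbon-nitrogen bond of a tertiary amide. Both axes join a carbonyl carbon to a piperidine nitrogen, with the flanking ring carbons being C1 and C2 in case A, C8 and C11 in case B.

A: Behind the structures and energies stands a neural network potential, OrbMol v2. The carbonyl partner is where the axes part: C3 holds a cyclopropane carbon with a methyl group on it, and C7 holds a methylene carbon that leads on to the cyclopentane ring.

B: In the first minimum C1 of case A stands on the side of O4, and in the second minimum C2 does. The side of O10 of case B is held by C11 in the first minimum and by C8 in the second minimum.

A: At the saddle point C3-N5 of case A comes to 1.44 Å; it is 1.37 Å in the first minimum and 1.37 Å in the second minimum. C7-N9 of case B goes from 1.36 Å in the first minimum to 1.44 Å at the saddle and to 1.37 Å in the second minimum.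

B: C3-C6 of case A turns as well on the way. The group joined through C12-C7 of case B turns as well.

A: The zero is the starting form, with gas-phase electronic energy. The first path gives an 11.7 kcal/mol barrier for case A.

B: Each barrier comes from one starting conformer only. The second path takes a climb of 17.2 kcal/mol to the saddle point for case B.

A: The potential was built to copy ωB97M-V in def2-TZVPD. The end minus the start of case A is 0.1 kcal/mol, too little to call one the lower.

B: One transition state was located for each molecule, and more may exist. C1 and C2 of case A are alike in the drawing, so any gap between the ends comes from the shape of the rest. Counted from the start, the final form of case B is 3.2 kcal/mol higher.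

A: From case A to case B the barrier goes up by 5.5 kcal/mol. Case A brings its pyridine and pyrimidine rings along, and case B its methoxy-bearing benzene ring and cyclopentane ring.

B: The molecules differ in more than the groups next to the axis.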